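`[O:4]=[CH2:5].[H]/N=[C:3](/C)[NH:2]C#N`

The ring of atoms in which the bonds change holds four atoms at the saddle point, N2, C3, O4 and C5, in this step: `[O:4]=[CH2:5].[H]/N=[C:3](/C)[NH:2]C#N>>[H]/N=[C:3](/C)[O:4][CH2:5][NH:2]C#N`

In this step, as in every member of its class, a carbon-nitrogen bond forms, a carbon-oxygen bond forms, a carbon-nitrogen bond breaks and a carbon-oxygen double bond becomes a single bond; the members are steps that start from two molecules, all from a public data set and recomputed here. For the class it counts which bonds change and which of them share an atom, nothing else in the molecules; no member has more than 10 non-hydrogen atoms.

Which two molecules take part? One is formaldehyde, `[O:4]=[CH2:5]`, with O4 doubly bonded to C5 and two hydrogens on C5. The other, `[H]/N=[C:3](/C)[NH:2]C#N`, is an open chain around C3. That carbon bears a methyl group, an imine nitrogen with its hydrogen, and N2. N2 in turn bears one hydrogen and a cyano group. Every atom of both molecules is drawn without a formal charge.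

Which bonds change between the labelled atoms? Two bonds form and one breaks. C5-N2 forms, joining the carbon of formaldehyde to the nitrogen that bears the cyano group. C3-O4 forms, joining the oxygen of formaldehyde to the carbon that bears the methyl group. N2-C3 breaks, parting that same nitrogen from that same carbon. C5-O4 drops to a single bond.

What is new in the product, `[H]/N=[C:3](/C)[O:4][CH2:5][NH:2]C#N`? C3 now bears O4 in place of N2. O4 is an oxygen with two single bonds, to C3 and C5. C5 is a methylene unit between O4 and N2, and N2 bears C5 in place of C3.

The two barriers told here count from the separated molecules; in this class two molecules meet at the saddle point; all at B3LYP-D3(BJ)/def2-SVP, geometries and harmonic frequencies too, as ideal gases at 298.15 K and 1 atm each. Three terms lead from the electronic barrier to the free energy of activation: zero-point energy, thermal enthalpy, and minus the temperature times the entropy, each as a change. +11.4 kcal/mol: that is the correction of this step, whose barrier is 43.4 kcal/mol in electronic energy and 54.8 kcal/mol in free energy. +11.6 kcal/mol is the entropy term by itself: where two molecules moved and turned freely, one unit does so at the saddle point, and the rest has become vibration. Over 120 counted steps of the class: a median correction of +14.0 kcal/mol, +11.8 kcal/mol to +15.4 kcal/mol for four in five; this step's correction lies under that range. An estimate for a further step of the class: its electronic barrier and 14.0 kcal/mol on top, give or take 2.2 kcal/mol; at least four counted steps in five bear that out. Checked on this step itself: 57.4 kcal/mol from the rule, 54.8 kcal/mol from the calculation, a distance of 2.6 kcal/mol, outside the margin.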